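`[CH2:1]=[N+:9]=[N-:8].CS(=O)(=O)[C:3]#[N:2]>>CS(=O)(=O)[C:3]1=[N:2][N:8]=[N:9][CH2:1]1`

`[CH2:1]=[N+:9]=[N-:8].COc1ccc(S(=O)(=O)[C:3]#[N:2])cc1>>COc1ccc(S(=O)(=O)[C:3]2=[N:2][N:8]=[N:9][CH2:1]2)cc1`

Taken from left to right as drawn, each of the two reactions is a 1,3-dipolar cycloaddition of a diazo compound to a cyano group.

Same in both: the diazo compound, with its methylene carbon C1 double-bonded to N9, and N9 double-bonded to the terminal N8, formal plus on N9, formal minus on N8. Same again: the cyano group, C3 triple-bonded to N2, with C3 attached to the sulfur of a sulfonyl group. The left-hand side of the methyl member and of the 4-methoxyphenyl member is two molecules; the right-hand side of each is one molecule with a five-membered ring. Walking round that ring: C3, N2, N8, N9, C1, and back to C3. Two bonds are new on the right-hand side. C1-C3 forms. N8-N2 forms. C1-N9 drops to a single bond. C3-N2 drops to a double bond. The formal charges on N9 and N8 are gone. Every pair of atoms bonded on the left-hand side is still bonded on the right-hand side.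

Now the one changed group, which hangs on the sulfur. In the methyl member the sulfur carries a methyl group; in the 4-methoxyphenyl member it carries a benzene ring with a methoxy group opposite the sulfur. The sulfur is bonded to C3 on both sides, with the sulfur between the changed group and C3. The group is on no atom whose bonds change, and next to none.

Lower means more negative or less positive, and a lower member is named only where the two differ by more than 1.0 kcal/mol; a reaction energy is, for both members, the difference between the separate, relaxed molecules of the two sides, left-hand side subtracted from right-hand side; neither the level nor the medium changes: each number is a reaction energy at B3LYP-D3(BJ)/def2-SVP in the gas phase; the structures of reactants and products were optimised once, at B3LYP-D3(BJ)/def2-SVP, and their harmonic frequencies come from that level too; each free energy is that of ideal gases at 1 atm and 298.15 K; two molecules end as one in both reactions: translation and rotation are given up for vibration, a loss of entropy that the free energy counts and the electronic energy does not.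

In electronic energy the methyl member shows a reaction energy of -23.2 kcal/mol, the 4-methoxyphenyl member one of -21.5 kcal/mol; the two differ by 1.7 kcal/mol, with the methyl member the lower.

In free energy, -6.9 kcal/mol is computed as the reaction energy of the methyl member, -5.4 kcal/mol as that of the 4-methoxyphenyl member; the methyl member's reaction energy is the lower of the two, by 1.5 kcal/mol.

Run the 4-methoxyphenyl member's reaction forwards and the methyl member's backwards, on paper: the energy of that exchange is the 4-methoxyphenyl member's reaction energy less the methyl member's.

The shifts from electronic energy to free energy are +16.3 kcal/mol (the methyl member) and +16.1 kcal/mol (the 4-methoxyphenyl member); the difference was +1.7 kcal/mol and becomes +1.5 kcal/mol: a change of 0.2 kcal/mol.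

The count for this class covers 50 pairs built from 40 reactions: this change of the kind of energy shifts a reaction energy by 17.0 kcal/mol and the difference within a pair by 0.5 kcal/mol, median sizes; in eight pairs out of ten the difference changes by at most 1.3 kcal/mol; of 41 pairs with a lower member in electronic energy, that member is still the lower in free energy in 31, the other one in none, and the call is too close in 10; this pair is one of the pairs counted for the class.

Looking ahead to the next pair of this class, no correction is applied: the difference in electronic energy is taken over in free energy, and eight times out of ten that misses by 1.3 kcal/mol or less; in 31 of the 41 ranked pairs the lower member stays the same; one reaction energy alone shifts by 17.0 kcal/mol in the median, at least double the 0.5 kcal/mol of a difference; what is measured is the change of the kind of energy, not the error of the harmonic treatment.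

Held against that rule, this pair's difference changes by 0.2 kcal/mol, within the rule's 1.3 kcal/mol; the methyl member stays the lower member, in electronic energy and in free energy.

How often such an estimate holds was counted on some computed cases of the class; for further cases it may hold less often.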